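A cycloheptane ring and an oxazole ring are joined through an amide in compound P, `CCC[CH2:1][N:2]([C:5]([CH:3]1CCCCC[CH2:4]1)=[O:7])[c:6]1nc(C)co1`: the cycloheptane carbon C3 is bonded to the carbonyl carbon C5, C5 is bonded to N2, and N2 is bonded to the oxazole carbon C6. The oxazole ring also bears a methyl group, and a butyl chain starting at C1 is the third group on N2. In compound Q, `Cc1cc(C)[c:13]([N:14]([CH2:8]CN2CCC(OCC(=O)O)CC2)[C:11](=[O:9])[c:10]2ccccc2)[cH:12]c1`, a phenyl ring at C10 is joined through the carbonyl carbon C11 to N14, N14 is bonded to C13 of a second benzene ring, and an ethylene link starting at C8 runs from N14 to the nitrogen of a piperidine ring. The benzene ring at C13 bears methyl groups on a neighbouring carbon and on the carbon opposite C13, while its other neighbour, C12, carries hydrogen. The piperidine ring bears, opposite its nitrogen, an ether oxygen leading to an acetic acid unit. In each the step is a rotation about the carbon-nitrogen bond in an N-aryl amide. At each amide nitrogen the same pattern appears: a carbonyl carbon, a ring carbon and the methylene carbon of an open chain. The source of the geometries and energies is OrbMol v2, which is a neural network potential. The drawings part at the neighbours of the axis: C5 carries a saturated ring and C11 an aromatic one, while C6 lies between the ring nitrogen and the ring oxygen of the oxazole and C13 lies between C12 and a methyl-bearing carbon. Barriers count from the starting minimum, as gas-phase electronic energy. The oxazole amide passes through a saddle point 10.3 kcal/mol above the start for compound P. One starting conformer of each molecule was followed. Attention goes first to the groups on N2 and their places relative to the carbonyl oxygen O7. The side of O7 of compound P is held by C1 before the turn and by C6 after the turn. The dihedral angle O7-C5-N2-C1 of compound P moves from about 0° through 74° in the transition structure to about 170°, and the dihedral angle O7-C5-N2-C6 of compound P goes from about -175° before the turn to -70° at the saddle point and to about 0° after the turn. At the transition state both groups on N2 of compound P lean toward O7, one on each face of the carbonyl plane. At the saddle point C5-N2 of compound P comes to 1.46 Å; it is 1.39 Å before the turn and 1.39 Å after the turn. The total of the bond angles around N2 of compound P reads about 350° at the transition state, against 360° before the turn and 359° after the turn. C5-O7 of compound P moves from 1.21 Å through 1.20 Å in the transition structure to 1.21 Å, and C5-C3 of compound P moves from 1.52 Å through 1.51 Å at the saddle to 1.52 Å. C5-C3 of compound P turns as well on the way: the dihedral angle N2-C5-C3-C4 of compound P reads -59° in the transition state, against about 45° before the turn and about -155° after the turn. N2-C6 of compound P turns as well on the way. The second minimum of compound P sits 2.9 kcal/mol above the first, leaving 7.4 kcal/mol for the reverse step of compound P. OrbMol v2 was built to copy ωB97M-V with def2-TZVPD. The benzoyl amide turns with C8 and C13 as its nitrogen groups and O9 as its carbonyl oxygen, and it presents a barrier of 16.6 kcal/mol for compound Q. C8 and C13 of compound Q trade places: C8 is on the side of O9 before the turn, C13 after the turn. The torsion O9-C11-N14-C8 of compound Q reads 73° at the transition state, against about 0° before the turn and about 165° after the turn, and the dihedral angle O9-C11-N14-C13 of compound Q goes from about -160° before the turn to -63° at the saddle point and to about 0° after the turn. At the saddle point C8 and C13 of compound Q straddle the carbonyl plane and lean toward O9. C11-N14 of compound Q moves from 1.37 Å through 1.43 Å in the transition state to 1.37 Å. The total of the bond angles around N14 of compound Q reads about 345° at the saddle, against 357° before the turn and 358° after the turn. C11-C10 of compound Q is 1.50 Å before the turn, 1.49 Å at the saddle point and 1.51 Å after the turn. The group joined through C11-C10 of compound Q turns as well. The twist about C13-N14 (zero when flat) of compound Q moves from about 75° through about 70° at the transition state to about 80°. Counted from the start, the final form of compound Q is 4.0 kcal/mol higher, and the profile ends with a return barrier of compound Q of 12.6 kcal/mol. One transition state was found in each molecule, and others may exist. Which of the two turns costs the greater energy? Compound Q has the higher barrier, 6.3 kcal/mol above that of compound P. Around the axis, C5 carries a cycloheptane carbon where C11 carries a benzene carbon, and C6 sits in an oxazole ring where C13 sits in a benzene ring. These are different molecules, so a gap in barrier need not come from the axis alone.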